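`C[Se:4]c1ccoc1.C1CC1[C:6](=[O:3])[O:5][OH:1]`

Se4 in the selenide carries a methyl group and a furan ring. C6 in the peracid carries a cyclopropane ring, the doubly bonded O3 and the peroxy chain of O5, O1 and H1. The step as drawn: `C[Se:4]c1ccoc1.C1CC1[C:6](=[O:3])[O:5][OH:1]>>C[Se@@:4](c1ccoc1)=[O:1].C1CC1[C:6]([OH:3])=[O:5]`.

As drawn, from left to right, this step is an oxidation of a selenide to the selenoxide by a peracid.

Reading the drawing bond by bond: Se4-O1 forms and O1-O5 breaks, so O1 passes from the peroxy chain to selenium. O1-H1 breaks and H1-O3 forms, so the hydrogen ends up on the oxygen that was doubly bonded. In the acid part, C6-O3 drops to a single bond and O5-C6 rises to a double bond. Two bonds form and two break.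

How high is the saddle point for all this? And what does "the barrier" stand for once I write it down: which kind of energy, which level, which medium?

Fixing the convention: here the level is ωB97M-V/def2-TZVP//B3LYP-D3(BJ)/def2-SVP in the gas phase, energies are told in electronic energy and a barrier is measured from the complex of the two partners, save where something else is named. Start from the bare number, a barrier of 19.6 kcal/mol above the complex of the two partners, in electronic energy at ωB97M-V/def2-TZVP//B3LYP-D3(BJ)/def2-SVP in the gas phase.

Now go through the kinds of energy. With vibrations switched on, the first entry is a barrier of 18.8 kcal/mol above the complex of the two partners, in electronic energy with zero-point energy at ωB97M-V/def2-TZVP//B3LYP-D3(BJ)/def2-SVP in the gas phase. Next comes a barrier of 18.3 kcal/mol above the complex of the two partners, in enthalpy at ωB97M-V/def2-TZVP//B3LYP-D3(BJ)/def2-SVP in the gas phase.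

Note for later: the activation quantity that enters a rate expression is the difference between the saddle point and the minimum it is counted from, thermal terms included.

The harmonic treatment gives a barrier of 19.5 kcal/mol above the complex of the two partners, in free energy (harmonic, 1 atm) at ωB97M-V/def2-TZVP//B3LYP-D3(BJ)/def2-SVP in the gas phase. Changing the standard state gives a barrier of 19.5 kcal/mol above the complex of the two partners, in free energy (harmonic, 1 M) at ωB97M-V/def2-TZVP//B3LYP-D3(BJ)/def2-SVP in the gas phase. Handling the low modes after Grimme gives a barrier of 19.2 kcal/mol above the complex of the two partners, in free energy (low modes after Grimme, 1 atm) at ωB97M-V/def2-TZVP//B3LYP-D3(BJ)/def2-SVP in the gas phase. The same treatment on the molar standard state gives a barrier of 19.2 kcal/mol above the complex of the two partners, in free energy (low modes after Grimme, 1 M) at ωB97M-V/def2-TZVP//B3LYP-D3(BJ)/def2-SVP in the gas phase.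

The geometry's own level has a comparison of the same sort: at B3LYP-D3(BJ)/def2-SVP in the gas phase, enthalpy in place of electronic energy lowers the barrier, counted from the complex of the two partners, by 1.3 kcal/mol.

Now hold the structures fixed and change only the method for the energy. One set of structures, the saddle point and the minima on both sides as optimised at B3LYP-D3(BJ)/def2-SVP, gives a barrier in electronic energy above the complex of the two partners in the gas phase of 10.7 kcal/mol at B3LYP-D3(BJ)/def2-SVP, 7.1 kcal/mol at B3LYP/6-31G(d), 23.4 kcal/mol at M06-2X/6-31G(d), 18.4 kcal/mol at ωB97X-D/def2-TZVP and 19.6 kcal/mol at ωB97M-V/def2-TZVP.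

Each of the others can be set against the level that made the geometries, one at a time. With B3LYP-D3(BJ)/def2-SVP as the reference, B3LYP/6-31G(d)//B3LYP-D3(BJ)/def2-SVP gives a barrier, counted from the complex of the two partners, that is 3.6 kcal/mol lower, in electronic energy in the gas phase. Next on the list, with B3LYP-D3(BJ)/def2-SVP as the reference, M06-2X/6-31G(d)//B3LYP-D3(BJ)/def2-SVP gives a barrier, counted from the complex of the two partners, that is 12.7 kcal/mol higher, in electronic energy in the gas phase. The last of the three: with B3LYP-D3(BJ)/def2-SVP as the reference, ωB97X-D/def2-TZVP//B3LYP-D3(BJ)/def2-SVP gives a barrier, counted from the complex of the two partners, that is 7.7 kcal/mol higher, in electronic energy in the gas phase.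

Solvent goes last, through four continuum models, taken in pairs. The barrier, counted from the complex of the two partners, falls by 2.3 kcal/mol on the way from the gas phase into a conductor-like polarizable continuum model of acetonitrile, at B3LYP-D3(BJ)/def2-SVP, in electronic energy, while the barrier, counted from the complex of the two partners, falls by 1.3 kcal/mol on the way from the gas phase into the SMD (solvation model based on density) continuum model of acetonitrile, at B3LYP-D3(BJ)/def2-SVP, in electronic energy. For the other medium, the barrier, counted from the complex of the two partners, falls by 1.2 kcal/mol on the way from the gas phase into a conductor-like polarizable continuum model of toluene, at B3LYP-D3(BJ)/def2-SVP, in electronic energy, while the barrier, counted from the complex of the two partners, moves by 0.6 kcal/mol on the way from the gas phase into the SMD (solvation model based on density) continuum model of toluene, at B3LYP-D3(BJ)/def2-SVP, in electronic energy: the two values count as about the same.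

Where does the step lead? The path has a reaction energy that comes to -32.8 kcal/mol between the minima at the two ends of the path, in electronic energy at B3LYP-D3(BJ)/def2-SVP in the gas phase. The step has a reaction energy that comes to -35.5 kcal/mol between the minima at the two ends of the path, in electronic energy at ωB97M-V/def2-TZVP//B3LYP-D3(BJ)/def2-SVP in the gas phase.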